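How much does the calculated barrier of `C/[N:4]=[CH:3]/[N:7]=[CH:5]\C>>C[N:4]1[CH:5](C)[N:7]=[CH:3]1` depend on the kind of calculation, and what do I allow for on a next step of its class?

Start with the bonds that have to be made and broken. The one bond to make is C5-N4, and nothing has to be broken outright: the other three changes are changes of order. C5-N7 drops to a single bond, C3-N7 rises to a double bond, and C3-N4 drops to a single bond. A class means here the same pattern of bonds that form, break or change their order, between the same elements; its members are steps of two public data sets, computed anew.

Now the reactant itself, read along its chain. It is an open, neutral chain with a methyl group at each end and no ring anywhere. The four atoms in the middle do the reacting, in the order N4, C3, N7, C5. N4 and C3 share one double bond, N7 and C5 share the other, and the single bond C3-N7 joins the two. N4 carries its methyl group and no hydrogen. C3 carries one hydrogen and nothing else beyond its two nitrogen neighbours. N7 carries no substituent at all. C5 carries one hydrogen and the second methyl group. N4 and C5 are thus the two ends of the four-atom stretch, and the new bond joins those ends. At the saddle point the reacting atoms form a ring of four atoms.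

Reactant and product are isomers: no atom enters or leaves, and every hydrogen stays on the atom that carried it. What is new in the product is a four-membered ring of two carbons and two nitrogens, closed by C5-N4. N4 now bears three single bonds, to its methyl group, C3 and C5. C5 now bears its hydrogen, its methyl group and both ring nitrogens, all by single bonds. The ring's one double bond lies between C3 and N7.

Barriers from the minimum at the reactant end of the path, in electronic energy, in the gas phase, on geometries optimised at B3LYP-D3(BJ)/def2-SVP. This step's barrier reads 39.2 kcal/mol at M06-2X/def2-TZVP and 37.2 kcal/mol at ωB97M-V/def2-TZVP, a move by -2.0 kcal/mol. That move has a median of -1.9 kcal/mol in its class (33 steps computed alike) and runs from -2.3 kcal/mol to -1.4 kcal/mol in eight of ten: this step lies inside that span. The barrier at M06-2X/def2-TZVP with the class's median added came within 0.5 kcal/mol of the barrier at ωB97M-V/def2-TZVP in eight of ten or more of these steps: allow for as much on a next step of the class. For this step too the sum came within the allowance: 37.3 kcal/mol, 0.1 kcal/mol from its barrier at ωB97M-V/def2-TZVP; with nothing added the two barriers lie 2.0 kcal/mol apart; this step is one of the 33 steps counted.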